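The question is how high the barrier is for the step `C[C:3]1=[C:9](C(F)(F)F)[C@@:8]2(C(F)(F)F)[C:5](=O)[O:11][C@@H:10]1[CH:2]=[CH:1]2>>O=[C:5]=[O:11].C[c:3]1[cH:10][cH:2][cH:1][c:8](C(F)(F)F)[c:9]1C(F)(F)F`, and which number that word stands for.

C8 and C10 are the bridgeheads of the reactant, and three two-atom bridges link them: C5 and O11, C9 and C3, C1 and C2. C8 carries a trifluoromethyl group and is bonded to the carbonyl carbon C5. C10 carries a hydrogen and is bonded to the ring oxygen O11. C9, next to C8, carries the second trifluoromethyl group, and C3, next to C10, carries a methyl group. C1-C2 and C9-C3 are the two double bonds as drawn. Two bonds break, C8-C5 and C10-O11. C5 and O11 leave as carbon dioxide, and the remaining carbons end as a substituted benzene ring. The step drawn here, read from left to right, is a retro-Diels-Alder loss of carbon dioxide from the bicyclic adduct of a 2-pyrone and an alkyne.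

From the structures alone, the C10-O11 bond would be expected to break readily. The forecaster reasoned that this bond was polar. It thought that the trifluoromethyl group on C8 should weaken the C8-C5 bond slightly and lower the barrier somewhat. The forecaster reasoned that the transition state would already have part of the benzene character of the product, which should ease the climb. The forecaster expected a strongly negative reaction energy because carbon dioxide and a substituted benzene would both be very stable products.

A barrier needs a convention before it means anything. Unless something else is named, an energy here is an electronic energy at ωB97M-V/def2-TZVP on geometries from B3LYP-D3(BJ)/def2-SVP in the gas phase, and a barrier is counted from the reactant at its lowest located minimum. Counted this way, the calculation gives a 21.8 kcal/mol barrier in electronic energy above the reactant at its lowest located minimum at ωB97M-V/def2-TZVP//B3LYP-D3(BJ)/def2-SVP in the gas phase. As to the height of the saddle point, the blind forecast of 27.0 kcal/mol for the barrier in electronic energy above the reactant at its lowest located minimum at ωB97M-V/def2-TZVP//B3LYP-D3(BJ)/def2-SVP in the gas phase lies 5.2 kcal/mol over the calculated value.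

Now the kinds of energy, starting from that bare electronic value. Zero-point energy brings a 20.1 kcal/mol barrier in electronic energy with zero-point energy above the reactant at its lowest located minimum at ωB97M-V/def2-TZVP//B3LYP-D3(BJ)/def2-SVP in the gas phase. Enthalpy brings a 20.2 kcal/mol barrier in enthalpy above the reactant at its lowest located minimum at ωB97M-V/def2-TZVP//B3LYP-D3(BJ)/def2-SVP in the gas phase. The free energy with harmonic modes comes next, as a 20.1 kcal/mol barrier in free energy (harmonic, 1 atm) above the reactant at its lowest located minimum at ωB97M-V/def2-TZVP//B3LYP-D3(BJ)/def2-SVP in the gas phase. With the low modes treated after Grimme, the figure is a 20.0 kcal/mol barrier in free energy (low modes after Grimme, 1 atm) above the reactant at its lowest located minimum at ωB97M-V/def2-TZVP//B3LYP-D3(BJ)/def2-SVP in the gas phase. At the level of the geometries themselves, going from electronic energy to free energy (harmonic, 1 atm) at B3LYP-D3(BJ)/def2-SVP in the gas phase lowers the barrier, counted from the reactant at its lowest located minimum, by 1.7 kcal/mol.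

The standard state names the reference to which a free energy refers, and for a dissolved species that reference is a fixed concentration and not a fixed pressure. Moved to that reference, the harmonic treatment gives a 20.1 kcal/mol barrier in free energy (harmonic, 1 M) above the reactant at its lowest located minimum at ωB97M-V/def2-TZVP//B3LYP-D3(BJ)/def2-SVP in the gas phase, and the Grimme treatment gives a 20.0 kcal/mol barrier in free energy (low modes after Grimme, 1 M) above the reactant at its lowest located minimum at ωB97M-V/def2-TZVP//B3LYP-D3(BJ)/def2-SVP in the gas phase.

The same structures can also be taken through other levels of theory. With the saddle point and the minima on both sides kept as optimised at B3LYP-D3(BJ)/def2-SVP, the barrier in electronic energy above the reactant at its lowest located minimum in the gas phase comes to 16.9 kcal/mol at B3LYP-D3(BJ)/def2-SVP, 16.1 kcal/mol at B3LYP-D3(BJ)/6-31G(d), 21.4 kcal/mol at M06-2X/6-311+G(d,p), 20.5 kcal/mol at ωB97X-D/6-311+G(d,p) and 21.8 kcal/mol at ωB97M-V/def2-TZVP. Taking the levels one at a time, set against B3LYP-D3(BJ)/def2-SVP, B3LYP-D3(BJ)/6-31G(d)//B3LYP-D3(BJ)/def2-SVP moves the barrier, counted from the reactant at its lowest located minimum, by 0.8 kcal/mol, which counts as about the same, both in electronic energy in the gas phase. Next, set against B3LYP-D3(BJ)/def2-SVP, M06-2X/6-311+G(d,p)//B3LYP-D3(BJ)/def2-SVP raises the barrier, counted from the reactant at its lowest located minimum, by 4.5 kcal/mol, both in electronic energy in the gas phase. Then, set against B3LYP-D3(BJ)/def2-SVP, ωB97X-D/6-311+G(d,p)//B3LYP-D3(BJ)/def2-SVP raises the barrier, counted from the reactant at its lowest located minimum, by 3.6 kcal/mol, both in electronic energy in the gas phase.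

The step ends in carbon dioxide and the substituted ring. The path closes with a reaction energy in electronic energy between the minima at the two ends of the path at ωB97M-V/def2-TZVP//B3LYP-D3(BJ)/def2-SVP in the gas phase that comes to -47.1 kcal/mol. The geometry's own level has a reaction energy in electronic energy between the minima at the two ends of the path at B3LYP-D3(BJ)/def2-SVP in the gas phase that comes to -52.2 kcal/mol. Separation of the products brings a reaction energy in electronic energy between the separate, relaxed molecules of the two sides at ωB97M-V/def2-TZVP//B3LYP-D3(BJ)/def2-SVP in the gas phase that comes to -43.5 kcal/mol. The blind forecast of -52.0 kcal/mol for the reaction energy in electronic energy between the separate, relaxed molecules of the two sides at ωB97M-V/def2-TZVP//B3LYP-D3(BJ)/def2-SVP in the gas phase lies 8.5 kcal/mol under the calculated value.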